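I start with what is drawn. The dipole is `N#C[C:2]#[N+:6][O-:5]`: a cyano group sits on C2, then come N6 with a formal positive charge and O5 with a formal negative one. The partner is `CO[C:3]1=[CH:1]CCC1=O`, a ring of five carbons. Its double bond runs between C3 and C1. C3 bears a methoxy group and is joined to the ketone carbon. C1 bears one hydrogen and is joined to a methylene group. Two bonds form: C2-C3 closes and O5-C1 closes. C3-C1 drops to a single bond, and C2-N6 drops from a triple to a double bond. The product `CO[C@:3]12C(=O)CC[C@H:1]1[O:5][N:6]=[C:2]2C#N` has a new ring fused onto the old one, and C3 has four non-hydrogen neighbours.

What would one say without a computer? The forecaster reasoned that the cyano group makes the dipole electron-poor and that the methoxy group pushes density into the double bond. It reasoned that this pairing should bring the barrier below the usual range for such additions. The forecaster thought that building a quaternary centre at a trisubstituted carbon would push it back up. For the reaction energy, the forecaster argued that trading two pi bonds for two sigma bonds should release much energy. It thought that the fused bicycle and the lost conjugation of the enol ether would take some of that away.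

Now I need a convention: barriers are counted from the separated molecules; unless something else is named they are given in electronic energy, in the gas phase, at ωB97M-V/def2-TZVP//B3LYP-D3(BJ)/def2-SVP. The saddle point, with its ring of five reacting atoms, gives a barrier of 16.5 kcal/mol in electronic energy above the separated molecules at ωB97M-V/def2-TZVP//B3LYP-D3(BJ)/def2-SVP in the gas phase. On the height of that climb, the blind forecast of 12.0 kcal/mol for the barrier in electronic energy above the separated molecules at ωB97M-V/def2-TZVP//B3LYP-D3(BJ)/def2-SVP in the gas phase lies 4.5 kcal/mol under the calculated value. The blind forecast of -42.0 kcal/mol for the reaction energy in electronic energy between the separate, relaxed molecules of the two sides at ωB97M-V/def2-TZVP//B3LYP-D3(BJ)/def2-SVP in the gas phase is exactly the calculated value and counts as a hit.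

Next, the kind of energy. Zero-point energy is the vibrational energy that a molecule keeps even in its lowest vibrational state. Including it, I get a barrier of 16.4 kcal/mol in electronic energy with zero-point energy above the separated molecules at ωB97M-V/def2-TZVP//B3LYP-D3(BJ)/def2-SVP in the gas phase. As for enthalpy, going from electronic energy to enthalpy at B3LYP-D3(BJ)/def2-SVP in the gas phase moves the barrier, counted from the separated molecules, by 0.5 kcal/mol, which counts as about the same. Free energy is the next stop: going from electronic energy to free energy (harmonic, 1 atm) at B3LYP-D3(BJ)/def2-SVP in the gas phase raises the barrier, counted from the separated molecules, by 11.1 kcal/mol. With the low modes treated separately, the same saddle point has a barrier of 28.3 kcal/mol in free energy (low modes after Grimme, 1 atm) above the separated molecules at ωB97M-V/def2-TZVP//B3LYP-D3(BJ)/def2-SVP in the gas phase. Changing the standard state leaves me with a barrier of 26.4 kcal/mol in free energy (low modes after Grimme, 1 M) above the separated molecules at ωB97M-V/def2-TZVP//B3LYP-D3(BJ)/def2-SVP in the gas phase.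

Now the level, geometries fixed: the barrier in electronic energy above the separated molecules in the gas phase, always with the saddle point and the minima on both sides as optimised at B3LYP-D3(BJ)/def2-SVP, comes to 11.5 kcal/mol at B3LYP-D3(BJ)/def2-SVP, 18.0 kcal/mol at B3LYP/6-31G(d), 9.2 kcal/mol at B3LYP-D3(BJ)/6-31G(d), 12.5 kcal/mol at PBE0-D3(BJ)/def2-SVP and 16.5 kcal/mol at ωB97M-V/def2-TZVP. Against the geometry's own level, in electronic energy in the gas phase, the change from B3LYP-D3(BJ)/def2-SVP to B3LYP/6-31G(d)//B3LYP-D3(BJ)/def2-SVP raises the barrier, counted from the separated molecules, by 6.5 kcal/mol. With the correction kept, in electronic energy in the gas phase, the change from B3LYP-D3(BJ)/def2-SVP to B3LYP-D3(BJ)/6-31G(d)//B3LYP-D3(BJ)/def2-SVP lowers the barrier, counted from the separated molecules, by 2.4 kcal/mol. For the other functional, in electronic energy in the gas phase, the change from B3LYP-D3(BJ)/def2-SVP to PBE0-D3(BJ)/def2-SVP//B3LYP-D3(BJ)/def2-SVP moves the barrier, counted from the separated molecules, by 1.0 kcal/mol, which counts as about the same.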